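What happens to the atoms when this nitrone meets this nitrile, and what should I allow for in the barrier of the step?

Let us take the step as drawn: `C/[N+:8]([O-:1])=[CH:5]/C#N.COC(=O)[C:4]#[N:7]>>COC(=O)[C:4]1=[N:7][C@@H:5](C#N)[N:8](C)[O:1]1`. The step drawn here, read from left to right, is a 1,3-dipolar cycloaddition of a nitrone to a nitrile.

Read the left-hand molecule from its nitrogen. N8 carries a methyl group, a formal positive charge, a single bond to O1 and a double bond to C5. O1 carries the formal negative charge and is bonded to N8 alone. C5 carries one hydrogen and a cyano group, and that cyano group stands unchanged on both sides of the arrow.

The right-hand molecule is a nitrile with a methyl ester on its carbon. C4 carries the ester group, bonded through the carbonyl carbon, and a triple bond to N7, which is the end of the molecule. The nitrile brings two reacting atoms, C4 and N7, and the nitrone brings three: O1, N8 and C5.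

Now the bonds. Two bonds form, both between the molecules: C5-N7 joins the carbon end of the nitrone to the nitrile nitrogen, and O1-C4 joins the nitrone oxygen to the nitrile carbon. C5-N8 drops to a single bond, and N7-C4 drops to a double bond. At the saddle point the reacting atoms form a ring of five atoms.

The product is a five-membered ring of O1, C4, N7, C5 and N8, and it carries no formal charges. C4 now bears the ester group and a double bond to N7, C5 is a stereocentre bearing its hydrogen and cyano group, and N8 bears its methyl group.

On geometries from B3LYP-D3(BJ)/def2-SVP throughout: electronic energies in the gas phase, with barriers from the separated molecules. This step's barrier reads 15.1 kcal/mol at M06-2X/def2-TZVP and 13.6 kcal/mol at ωB97M-V/def2-TZVP, a move by -1.5 kcal/mol. In its class, 36 steps computed alike, the same change comes to -1.3 kcal/mol in the median and to between -1.6 kcal/mol and -0.9 kcal/mol in eight of ten: this step lies inside that span. In eight of ten or more of these steps the class's median, added to the barrier at M06-2X/def2-TZVP, gave the barrier at ωB97M-V/def2-TZVP to within 0.4 kcal/mol: on a next step of the class computed alike allow for that much. For this step too the sum came within the allowance: 13.8 kcal/mol, 0.2 kcal/mol from its barrier at ωB97M-V/def2-TZVP; without the median added the miss is 1.5 kcal/mol; this step is one of the 36 steps counted.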